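In `N#C/[CH:5]=[CH:8]/[CH2:6][B:3](Cl)Cl>>N#C[C@H:5]([CH:8]=[CH2:6])[B:3](Cl)Cl`, the boron atom B3 carries two chlorine atoms and is joined to the methylene carbon C6. The carbon C5, at the far end of the three-carbon chain, bears a cyano group and one hydrogen, and C8, which also bears one hydrogen, stands between C6 and C5. The reactant is a dichloroborane with this chain on boron: C6 is singly bonded to C8, and C8 is doubly bonded to C5, which places the cyano group on an alkene carbon. Boron shifts from one end of the chain to the other: the B3-C5 bond forms and the B3-C6 bond breaks. The C6-C8 bond rises to a double bond and the C8-C5 bond drops to a single bond. In the product, C5 is a stereocentre bearing boron, the cyano group and one hydrogen, and C6 is a terminal methylene.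

32 reactions that we have computed ourselves make up a card (the numbers of one class's reactions, counted together) of this reaction's class: each is, as drawn, a 1,3-borotropic shift of an allylboron compound; these reactions all start from an allyldichloroborane with an (E) group on the far end carbon of the allyl part. Measured from the minimum at the reactant end of the path, every barrier here is an electronic energy at ωB97M-V/def2-TZVP//B3LYP-D3(BJ)/def2-SVP in the gas phase. 22.5 kcal/mol is the card's median barrier, and 21.0 kcal/mol to 25.6 kcal/mol holds eight of ten of its barriers. With each member left out in turn, the median of the others misses its barrier by 1.3 kcal/mol on the mean and comes within two kcal/mol for 84% of them. Left out in its turn, this reaction is given 22.5 kcal/mol. This reaction's own calculation finds a barrier of 26.1 kcal/mol. Of the card's barriers eight in ten fill a range, and this one lies over its upper end. The estimate is 3.6 kcal/mol too low; this miss is larger than the card's mean error, 1.3 kcal/mol. At the saddle point, for B3-C5 the card's middle eight tenths run from 1.73 Å to 1.77 Å, the card's estimate is 1.75 Å, the calculated length 1.83 Å; for B3-C6 the card's middle eight tenths run from 1.85 Å to 1.92 Å, the card's estimate is 1.89 Å, the calculated length 1.84 Å.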